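The methyl member is `CC[C:5]#[N+:9][O-:8].C[C:4]1=[CH:7]CCC1=O>>CC[C:5]1=[N:9][O:8][C@H:7]2CCC(=O)[C@@:4]12C` and the bromo member is `CC[C:5]#[N+:9][O-:8].O=C1CC[CH:7]=[C:4]1Br>>CC[C:5]1=[N:9][O:8][C@H:7]2CCC(=O)[C@@:4]12Br`. One class holds both reactions shown: taken from left to right as drawn, either one is a 1,3-dipolar cycloaddition of a nitrile oxide to an alkene.

A single group separates the two reactions: the group on C4 is a methyl group in the methyl member and a bromine atom in the bromo member. The left-hand side of each reaction holds two molecules. One of them, common to both members, is `CC[C:5]#[N+:9][O-:8]`, with an ethyl group on C5, a triple bond C5-N9, and O8 bonded to N9; N9 bears a formal positive charge and O8 a formal negative one. The other is a five-membered ring ketone, `C[C:4]1=[CH:7]CCC1=O` in the methyl member and `O=C1CC[CH:7]=[C:4]1Br` in the bromo member, with a double bond C4-C7 and C4 bonded to the carbonyl carbon. The right-hand side of each reaction holds one molecule, `CC[C:5]1=[N:9][O:8][C@H:7]2CCC(=O)[C@@:4]12C` in the methyl member and `CC[C:5]1=[N:9][O:8][C@H:7]2CCC(=O)[C@@:4]12Br` in the bromo member. Two bonds form, C5-C4 and O8-C7, and they close a new five-membered ring of C5, N9, O8, C7 and C4, which shares C4-C7 with the carbocycle. C4-C7 drops to a single bond, C5-N9 is a double bond on the right-hand side, and the formal charges on N9 and O8 are gone. No bond between two atoms breaks. The changed group sits directly on C4, an atom whose bonds change, on both sides of each reaction.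

The same structures, optimised at B3LYP-D3(BJ)/def2-SVP, are used for both kinds of energy, and the harmonic frequencies come from that level; both reaction energies are defined alike: the difference between the separate, relaxed molecules of the two sides, with the left-hand side subtracted; only the kind of energy changes; level and medium stay B3LYP-D3(BJ)/def2-SVP and the gas phase; lower means more negative or less positive, and a lower member is named only where the two differ by more than 1.0 kcal/mol; the conditions behind a free energy are an ideal gas at 1 atm for each molecule, and 298.15 K; a product that is one molecule has less free motion than the two reactants had, and only the free energy counts that loss of entropy. In electronic energy the reaction energy of the methyl member is -38.6 kcal/mol and that of the bromo member -40.3 kcal/mol; the bromo member's reaction energy is the lower of the two, by 1.7 kcal/mol. For the reaction energy in free energy the calculation returns -20.3 kcal/mol for the methyl member and -22.9 kcal/mol for the bromo member; the two differ by 2.6 kcal/mol, with the bromo member the lower. The difference, the bromo member's reaction energy less the methyl member's, is what a formal exchange would cost or give: the bromo member's reaction forwards together with the methyl member's backwards. The step from electronic energy to free energy changes the reaction energy of the methyl member by +18.3 kcal/mol and that of the bromo member by +17.4 kcal/mol: the difference goes from -1.7 kcal/mol to -2.6 kcal/mol, a change of 0.9 kcal/mol. In this class, where 865 pairs of 961 reactions are counted, the median shift of a reaction energy is 17.2 kcal/mol in size, the median change of a difference 0.5 kcal/mol; eight in ten differences change by 1.0 kcal/mol or less; ranking is possible in electronic energy for 624 pairs: in free energy the ranking comes out the same in 553, opposite in none, too close to call in 71; that count includes this pair. For one more pair from the class, the difference in free energy can be put equal to the one in electronic energy, a rule that is off by 1.0 kcal/mol or less eight times out of ten; the ranking is kept in 553 of 624 ranked pairs; for a single reaction energy the median shift is 17.2 kcal/mol, two times the difference's 0.5 kcal/mol or more; what is measured is the change of the kind of energy, not the error of the harmonic treatment. Carried over unchanged, this pair's difference would be off by 0.9 kcal/mol, within the 1.0 kcal/mol allowed; in electronic energy as in free energy, the lower reaction energy belongs to the bromo member.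

How often such an estimate holds was counted on some computed cases of the class; for further cases it may hold less often.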